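`C/[N:9]=[C:7](\C)[CH:4]=[C:3]=[O:1]`

Two bonds have to be made here, C7-C3 and C4-N9, and as drawn none has to be broken outright. The starting material `C/[N:9]=[C:7](\C)[CH:4]=[C:3]=[O:1]` is an open chain: the imine nitrogen N9 is doubly bonded to C7, C7 carries a methyl group and is singly bonded to C4, and C4 begins the ketene unit that runs through C3 to O1. The product `C[N:9]1[CH:4]2[C:3](=[O:1])[C:7]12C` is a compact bicycle. Joining C7 to C3 gives a three-membered carbon ring of C4, C3 and C7, with the carbonyl group kept on C3. Joining C4 to N9 gives a second three-membered ring of N9, C4 and C7. The two small rings share one edge, the bond between C7 and C4. To pay for the new bonds, C7-N9 drops to a single bond and C4-C3 drops to a single bond as well.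

Anyone planning a route through such a closure has plain questions. How high is the climb from the open chain to the saddle point? Where does the bicycle lie relative to the chain? And how much does each answer depend on the level chosen for the energy?

A word on conventions comes before any value: unless something else is named, an energy here is an electronic energy at B3LYP-D3(BJ)/def2-SVP in the gas phase, and a barrier is counted from the minimum at the reactant end of the path. The geometries of the saddle point and of the minima on both sides were found at B3LYP-D3(BJ)/def2-SVP, and every other level is a single point on those structures.

For the climb, with the saddle point and the minima on both sides kept as optimised at B3LYP-D3(BJ)/def2-SVP, the barrier in electronic energy above the minimum at the reactant end of the path in the gas phase comes to 75.3 kcal/mol at B3LYP-D3(BJ)/def2-SVP, 74.9 kcal/mol at M06-2X/def2-TZVP and 75.6 kcal/mol at ωB97M-V/def2-TZVP. Against the geometry's own level, going from B3LYP-D3(BJ)/def2-SVP to M06-2X/def2-TZVP//B3LYP-D3(BJ)/def2-SVP, in electronic energy in the gas phase, moves the barrier, counted from the minimum at the reactant end of the path, by 0.4 kcal/mol, which counts as about the same. For the third level in turn, going from B3LYP-D3(BJ)/def2-SVP to ωB97M-V/def2-TZVP//B3LYP-D3(BJ)/def2-SVP, in electronic energy in the gas phase, moves the barrier, counted from the minimum at the reactant end of the path, by 0.3 kcal/mol, which counts as about the same.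

Now the other end of the path. The closure to the bicycle comes with a 49.8 kcal/mol reaction energy in electronic energy between the minima at the two ends of the path at B3LYP-D3(BJ)/def2-SVP in the gas phase. The single points on the same structures give a 44.0 kcal/mol reaction energy in electronic energy between the minima at the two ends of the path at M06-2X/def2-TZVP//B3LYP-D3(BJ)/def2-SVP in the gas phase. The remaining level yields a 46.7 kcal/mol reaction energy in electronic energy between the minima at the two ends of the path at ωB97M-V/def2-TZVP//B3LYP-D3(BJ)/def2-SVP in the gas phase.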